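`CO[C:4]([C:5](C)=[CH2:1])=[CH2:2].c1coc([CH:3]=[O:8])n1`

I start with the ring of six atoms in which the bonds change: C1, C5, C4, C2, O8 and C3. Here is the step as drawn: `CO[C:4]([C:5](C)=[CH2:1])=[CH2:2].c1coc([CH:3]=[O:8])n1>>CO[C:4]1=[C:5](C)[CH2:1][C@H:3](c2ncco2)[O:8][CH2:2]1`. On the left, C1 and C2 are the two methylene ends. C4 carries the methoxy group and C5 carries the methyl group. C3 and O8 are the carbon and the oxygen of the aldehyde group on the five-membered ring. The step drawn here, read from left to right, is a hetero-Diels-Alder reaction of a diene with a heterodienophile. Two bonds form: C1-C3 and C2-O8. C5-C4 rises to a double bond. C1-C5 drops to a single bond. C4-C2 drops to a single bond. C3-O8 drops to a single bond. The saddle point of this step is exo.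

How high is it? Which number do I quote as its height? How does that number move when I change the kind of energy, the level or the medium?

I need a convention before I can answer. Unless the sentence names something else, read every energy as electronic energy at ωB97M-V/def2-TZVP on geometries from B3LYP-D3(BJ)/def2-SVP in the gas phase and every barrier as measured from the separated molecules. On that footing, the calculation gives a barrier of 26.4 kcal/mol above the separated molecules, in electronic energy at ωB97M-V/def2-TZVP//B3LYP-D3(BJ)/def2-SVP in the gas phase.

Now I change the kind of energy, one term at a time. I bring in zero-point energy and write down a barrier of 27.6 kcal/mol above the separated molecules, in electronic energy with zero-point energy at ωB97M-V/def2-TZVP//B3LYP-D3(BJ)/def2-SVP in the gas phase. I note the same step at the geometry's own level too. The barrier, counted from the separated molecules, rises by 1.2 kcal/mol when electronic energy with zero-point energy takes the place of electronic energy at B3LYP-D3(BJ)/def2-SVP in the gas phase.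

Enthalpy is next, and I write down a barrier of 27.1 kcal/mol above the separated molecules, in enthalpy at ωB97M-V/def2-TZVP//B3LYP-D3(BJ)/def2-SVP in the gas phase. Again I note the geometry's own level. The barrier, counted from the separated molecules, moves by 0.7 kcal/mol when enthalpy takes the place of electronic energy at B3LYP-D3(BJ)/def2-SVP in the gas phase: the two values count as about the same.

The quantity of activation that enters the rate constant is the gap between the saddle point and the starting molecules at a given temperature. The harmonic form comes next, with a barrier of 40.3 kcal/mol above the separated molecules, in free energy (harmonic, 1 atm) at ωB97M-V/def2-TZVP//B3LYP-D3(BJ)/def2-SVP in the gas phase. At the geometry's own level, the step looks like this. The barrier, counted from the separated molecules, rises by 13.9 kcal/mol when free energy (harmonic, 1 atm) takes the place of electronic energy at B3LYP-D3(BJ)/def2-SVP in the gas phase.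

I keep the standard state and treat the low modes after Grimme. Now I have a barrier of 41.3 kcal/mol above the separated molecules, in free energy (low modes after Grimme, 1 atm) at ωB97M-V/def2-TZVP//B3LYP-D3(BJ)/def2-SVP in the gas phase. I go back to the harmonic form and switch the standard state. That leaves a barrier of 38.4 kcal/mol above the separated molecules, in free energy (harmonic, 1 M) at ωB97M-V/def2-TZVP//B3LYP-D3(BJ)/def2-SVP in the gas phase. With the low modes treated once more, I arrive at a barrier of 39.4 kcal/mol above the separated molecules, in free energy (low modes after Grimme, 1 M) at ωB97M-V/def2-TZVP//B3LYP-D3(BJ)/def2-SVP in the gas phase.

Next I hold the geometries and change the level. Side by side, keeping the structures of the saddle point and of the minima on both sides as B3LYP-D3(BJ)/def2-SVP gave them, the barrier in electronic energy above the separated molecules in the gas phase is 20.8 kcal/mol at B3LYP-D3(BJ)/def2-SVP, 23.2 kcal/mol at M06-2X/6-31G(d), 18.6 kcal/mol at PBE0-D3(BJ)/def2-SVP, 24.5 kcal/mol at ωB97X-D/def2-SVP and 26.4 kcal/mol at ωB97M-V/def2-TZVP. I set each one against the geometry's own level. Set against B3LYP-D3(BJ)/def2-SVP, M06-2X/6-31G(d)//B3LYP-D3(BJ)/def2-SVP raises the barrier, counted from the separated molecules, by 2.4 kcal/mol; both barriers are in electronic energy in the gas phase. I take the next one. Set against B3LYP-D3(BJ)/def2-SVP, PBE0-D3(BJ)/def2-SVP//B3LYP-D3(BJ)/def2-SVP lowers the barrier, counted from the separated molecules, by 2.2 kcal/mol; both barriers are in electronic energy in the gas phase. One more remains. Set against B3LYP-D3(BJ)/def2-SVP, ωB97X-D/def2-SVP//B3LYP-D3(BJ)/def2-SVP raises the barrier, counted from the separated molecules, by 3.7 kcal/mol; both barriers are in electronic energy in the gas phase.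

The medium comes last. I take one solvent with two continuum models. The barrier, counted from the separated molecules, moves by 0.3 kcal/mol on the way from the gas phase into a conductor-like polarizable continuum model of acetonitrile, at B3LYP-D3(BJ)/def2-SVP, in electronic energy: the two values count as about the same. The barrier, counted from the separated molecules, moves by 0.0 kcal/mol on the way from the gas phase into the SMD (solvation model based on density) continuum model of acetonitrile, at B3LYP-D3(BJ)/def2-SVP, in electronic energy: the two values count as about the same. Then I take the other solvent, again with two models. The barrier, counted from the separated molecules, moves by 0.2 kcal/mol on the way from the gas phase into a conductor-like polarizable continuum model of toluene, at B3LYP-D3(BJ)/def2-SVP, in electronic energy: the two values count as about the same. The barrier, counted from the separated molecules, moves by 0.2 kcal/mol on the way from the gas phase into the SMD (solvation model based on density) continuum model of toluene, at B3LYP-D3(BJ)/def2-SVP, in electronic energy: the two values count as about the same.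

Where does the step lead? The step shows a -13.9 kcal/mol reaction energy between the minima at the two ends of the path, in electronic energy at B3LYP-D3(BJ)/def2-SVP in the gas phase. It also shows a -16.8 kcal/mol reaction energy between the minima at the two ends of the path, in electronic energy at ωB97M-V/def2-TZVP//B3LYP-D3(BJ)/def2-SVP in the gas phase.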